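`CO/[CH:8]=[N:1]/[CH3:7]`

Take the bonds H8-H7, C8-H8 and C7-H7 in `CO/[CH:8]=[N:1]/[CH3:7]>>CO[C-:8]=[N+:1]=[CH2:7].[H][H]`: which has to be made, and which have to be broken? Sorted by what happens to the bonds, this step stands with steps that start from one molecule, from two public data sets, recomputed at one level, in which likewise a hydrogen-hydrogen bond forms, two carbon-hydrogen bonds break and a carbon-nitrogen single bond becomes a double bond. Of a structure only the changing bonds, and which of them have an atom in common, decide on membership; 7 non-hydrogen atoms is the largest member's size.

Start with what you have on the left. It is one open chain with C8 at its centre, and it carries no formal charge. A double bond joins N1 to C8, and a single bond joins N1 to C7. What does C8 bear? Its one hydrogen, H8, and a methoxy group, attached through oxygen. What does C7 bear? Three hydrogens, H7 among them: C7 is a methyl carbon. You will notice that H8 and H7 stand on two different carbons, and N1 lies between those carbons.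

Now the changes. C8-H8 breaks, C7-H7 breaks, and H8-H7 forms in the same step, which gives a hydrogen molecule as the second product. N1-C7 rises to a double bond. And what is new in the first product? N1 now bears two double bonds and a formal positive charge. C8 bears a formal negative charge and has lost its hydrogen, and C7 is now a methylene end.

One level throughout, B3LYP-D3(BJ)/def2-SVP, geometries and harmonic frequencies included; 298.15 K, an ideal gas at 1 atm; in this class one molecule passes through the saddle point; each barrier is taken from the minimum at the reactant end of the path. From electronic to Gibbs free energy a barrier adds three changes: zero-point energy, thermal enthalpy, and entropy times minus the temperature. For this step the calculation gives 79.0 kcal/mol in electronic energy and 72.3 kcal/mol in free energy: its correction is -6.7 kcal/mol. The entropy term alone comes to -0.4 kcal/mol: a single molecule keeps its translation and nearly all its rotation on the way to the saddle point. Over 40 counted steps of the class: a median correction of -5.8 kcal/mol, -6.7 kcal/mol to -4.6 kcal/mol for four in five; this step's correction lies at the lower end of that range. The rule to carry over: electronic barrier less 5.8 kcal/mol gives the barrier in free energy, within 1.2 kcal/mol for at least four in five counted steps. 79.0 kcal/mol less 5.8 kcal/mol leaves 73.2 kcal/mol; computed: 72.3 kcal/mol; the gap, 0.9 kcal/mol, lies inside the margin.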